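`C[C:7](=[O:6])[CH:9]=[C:4]=[O:3].COC[C:8]#[CH:2]`

Look for the bonds to be made, O6-C2 and C4-C8, and for the bonds that change their order, in the reaction as drawn: `C[C:7](=[O:6])[CH:9]=[C:4]=[O:3].COC[C:8]#[CH:2]>>COC[c:8]1[c:4](=[O:3])[cH:9][c:7](C)[o:6][cH:2]1`. The step drawn here, read from left to right, is a [4+2] cycloaddition of an alpha-oxoketene with an alkyne to a 4H-pyran-4-one.

What do you have on the left? The alpha-oxoketene `C[C:7](=[O:6])[CH:9]=[C:4]=[O:3]` is a chain that runs from O6 through C7 and C9 to C4 and ends in O3. O6 is double-bonded to C7, and C7 carries a methyl group. C9 carries one hydrogen, with a single bond to C7 and a double bond to C4. C4 is in turn double-bonded to O3. So the stretch from O6 to C4 has O6 at one end and C4 at the other, and these are the two atoms that take up new bonds.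

And the partner? The alkyne `[CH:2]#[C:8]COC` has its triple bond between C2 and C8. C2 is the terminal carbon and carries one hydrogen, while C8 carries the methoxymethyl group.

Which end goes where? O6 bonds to C2, the end with the hydrogen, and C4 bonds to C8, the end with the methoxymethyl group. Two bonds form and none breaks outright. O6-C7 drops to a single bond, C9-C4 drops to a single bond, C7-C9 rises to a double bond, and C2-C8 drops to a double bond.

What is new in the product `COC[c:8]1[cH:2][o:6][c:7](C)[cH:9][c:4]1=[O:3]`? The two new bonds close a six-membered ring with O6 as its one oxygen atom, and O3 stands outside that ring as the carbonyl oxygen on C4.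

Gas phase, electronic energies, barriers from the separated molecules; the geometries come from B3LYP-D3(BJ)/def2-SVP. This step's barrier is 14.1 kcal/mol at B3LYP-D3(BJ)/def2-SVP and 22.8 kcal/mol at ωB97M-V/def2-TZVP: it moves by +8.7 kcal/mol. For that change the class's median is +7.4 kcal/mol over 127 steps computed alike; eight of ten lie between +6.1 kcal/mol and +8.2 kcal/mol; this step lies over the upper end of that span. For a next step of this class computed alike: add the class's median to the barrier at B3LYP-D3(BJ)/def2-SVP and allow for 1.3 kcal/mol: in eight of ten or more of these steps the sum lay that near the barrier at ωB97M-V/def2-TZVP. For this step the sum is 21.5 kcal/mol and the barrier at ωB97M-V/def2-TZVP 22.8 kcal/mol: 1.3 kcal/mol apart, within the allowance; the allowance is the longer of the span's two sides, so a step beyond the span's nearer end can still lie within the allowance; taken as it is, the barrier at B3LYP-D3(BJ)/def2-SVP misses that at ωB97M-V/def2-TZVP by 8.7 kcal/mol; this step is itself among the 127 steps counted.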